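What can be trusted before any calculation? Only what is drawn: `C/[C:9]([CH3:8])=[CH:7]/[CH:5]=[N:1]/c1ccc(Cl)cc1>>C[C:9](=[CH2:8])/[CH:7]=[CH:5]\[NH:1]c1ccc(Cl)cc1`. On the left, C9 carries two methyl groups, and one of them is C8 with its H8. C9 is double-bonded to C7, C7 is joined to C5, and C5 is double-bonded to N1, which bears a chlorophenyl ring. On the right, the former H8 sits on N1 and C8 is a methylene end. Which bonds must change? H8-N1 forms and H8-C8 breaks. C8-C9 rises to a double bond, and C7-C5 rises to a double bond. C9-C7 drops to a single bond, and C5-N1 drops to a single bond.

As drawn, from left to right, this step is a [1,5] sigmatropic shift of hydrogen from a methyl group, cis to the imine carbon and facing the lone pair of nitrogen, to the nitrogen of a 1-azadiene, giving a dienamine.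

What should this cost? The forecaster reasoned that the hydrogen would have to cross as a partly bonded bridge while the pi system reorganised. It expected the nitrogen end to ease the transfer somewhat, since nitrogen should accept hydrogen more readily. The forecaster mistakenly judged that the methyl carbon-hydrogen bond would still be unactivated, when it is in fact allylic. For the balance of the step, the forecaster reasoned that going from imine to enamine would cost energy. It expected the extended conjugation of the product to repay that only in part, and it expected a slightly uphill step.

What has to be fixed before a number means anything? Energies are given in electronic energy at ωB97M-V/def2-TZVP//B3LYP-D3(BJ)/def2-SVP in the gas phase and a barrier is counted from the reactant at its lowest located minimum, unless something else is named.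

How high is the climb, then? The calculation finds a 29.1 kcal/mol barrier in electronic energy above the reactant at its lowest located minimum at ωB97M-V/def2-TZVP//B3LYP-D3(BJ)/def2-SVP in the gas phase. As to that climb, the blind forecast of 33.0 kcal/mol for the barrier in electronic energy above the reactant at its lowest located minimum at ωB97M-V/def2-TZVP//B3LYP-D3(BJ)/def2-SVP in the gas phase turned out 3.9 kcal/mol too high.

That figure holds bare electronic energy, so what happens when other kinds of energy replace it? With zero-point energy included, the saddle point stands at a 26.3 kcal/mol barrier in electronic energy with zero-point energy above the reactant at its lowest located minimum at ωB97M-V/def2-TZVP//B3LYP-D3(BJ)/def2-SVP in the gas phase. Enthalpy brings a 25.7 kcal/mol barrier in enthalpy above the reactant at its lowest located minimum at ωB97M-V/def2-TZVP//B3LYP-D3(BJ)/def2-SVP in the gas phase. Free energy with harmonic modes brings a 27.1 kcal/mol barrier in free energy (harmonic, 1 atm) above the reactant at its lowest located minimum at ωB97M-V/def2-TZVP//B3LYP-D3(BJ)/def2-SVP in the gas phase. Treating the low modes differently yields a 26.9 kcal/mol barrier in free energy (low modes after Grimme, 1 atm) above the reactant at its lowest located minimum at ωB97M-V/def2-TZVP//B3LYP-D3(BJ)/def2-SVP in the gas phase.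

One choice remains open. A standard state names the reference at which a free energy is counted: a fixed pressure for a gas, a fixed concentration for a dissolved species. On the concentration reference, the low-mode treatment yields a 26.9 kcal/mol barrier in free energy (low modes after Grimme, 1 M) above the reactant at its lowest located minimum at ωB97M-V/def2-TZVP//B3LYP-D3(BJ)/def2-SVP in the gas phase.

What does the method do when the structures stay fixed? One set of structures, the saddle point and the minima on both sides as optimised at B3LYP-D3(BJ)/def2-SVP, gives a barrier in electronic energy above the reactant at its lowest located minimum in the gas phase of 25.4 kcal/mol at B3LYP-D3(BJ)/def2-SVP, 28.5 kcal/mol at M06-2X/6-311+G(d,p), 26.7 kcal/mol at ωB97X-D/def2-SVP and 29.1 kcal/mol at ωB97M-V/def2-TZVP. Set against the level of the geometries, from B3LYP-D3(BJ)/def2-SVP to M06-2X/6-311+G(d,p)//B3LYP-D3(BJ)/def2-SVP the barrier, counted from the reactant at its lowest located minimum, rises by 3.1 kcal/mol; both barriers are in electronic energy in the gas phase.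

Does a continuum around the molecule change the climb? At B3LYP-D3(BJ)/def2-SVP, in electronic energy, the SMD (solvation model based on density) continuum model of acetonitrile in place of the gas phase moves the barrier, counted from the reactant at its lowest located minimum, by 0.4 kcal/mol: the two values count as about the same.

Where does the step lead? This step has a reaction energy of 2.7 kcal/mol in electronic energy between the minima at the two ends of the path at ωB97M-V/def2-TZVP//B3LYP-D3(BJ)/def2-SVP in the gas phase. The blind forecast of 4.0 kcal/mol for the reaction energy in electronic energy between the reactant and the product, each at its lowest located minimum at ωB97M-V/def2-TZVP//B3LYP-D3(BJ)/def2-SVP in the gas phase turned out 1.4 kcal/mol too high, which counts as a hit.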